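`C/[N+:1]([CH2-:2])=[CH:4]/[C:3](C)=O.N#CC[CH:7]=[CH2:8]>>C[N:1]1[CH2:2][CH2:8][C@H:7](CC#N)[C@@H:4]1[C:3](C)=O`

`C/[N+:1]([CH2-:2])=[CH:4]/C.N#CC[CH:7]=[CH2:8]>>C[N:1]1[CH2:2][CH2:8][C@@H:7](CC#N)[C@H:4]1C`

One class holds both reactions shown: taken from left to right as drawn, either one is a 1,3-dipolar cycloaddition of an azomethine ylide to an alkene.

The acetyl member and the methyl member start from the same alkene, whose C7 carries a cyanomethyl group and whose C8 is a bare methylene end. They also share the core of the ylide: C2 is a methylene carbon with a formal negative charge, N1 bears a methyl group and a formal positive charge, and C4 is joined to N1 by a double bond. The left-hand side of each reaction holds these two separate molecules; the right-hand side holds one neutral pyrrolidine. That product has two bonds that the left-hand side lacks, C4-C7 and C2-C8, and they close a ring of five atoms: N1, C2, C8, C7 and C4. C7-C8 drops to a single bond. The double bond at N1 is gone as well, and both formal charges with it. One group is changed, and it sits on C4, an atom with a new bond. In the acetyl member it is an acetyl group, attached through its carbonyl carbon C3; in the methyl member it is a methyl group. On the right-hand side it stands on the ring carbon C4, between N1 and C7.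

Right-hand side less left-hand side, taken between the separate, relaxed molecules of the two sides: that is either member's reaction energy; a difference of 1.0 kcal/mol or less is too close to call; above that, the lower reaction energy is the more negative or less positive one; neither the kind of energy nor the medium changes: each number is an electronic reaction energy in the gas phase; the structures of reactants and products were optimised once, at B3LYP-D3(BJ)/def2-SVP, and both levels use them.

The acetyl member has a reaction energy of -53.2 kcal/mol at M06-2X/def2-TZVP, the methyl member one of -69.0 kcal/mol; the difference comes to 15.8 kcal/mol, and the lower value belongs to the methyl member.

For the reaction energy at ωB97M-V/def2-TZVP the calculation returns -57.2 kcal/mol for the acetyl member and -72.7 kcal/mol for the methyl member: a difference of 15.5 kcal/mol, and the methyl member lies lower.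

Run the methyl member's reaction forwards and the acetyl member's backwards, on paper: the energy of that exchange is the methyl member's reaction energy less the acetyl member's.

As the level changes, the acetyl member's reaction energy shifts by -4.0 kcal/mol, the methyl member's by -3.7 kcal/mol; the difference between the two changes by 0.3 kcal/mol, from -15.8 kcal/mol to -15.5 kcal/mol.

For this class the count runs over 603 pairs, which draw on 487 reactions: a reaction energy shifts by 4.4 kcal/mol in the median, a difference by 0.3 kcal/mol (sizes only); eight in ten differences change by 0.7 kcal/mol at most; for the 473 pairs that can be ranked at M06-2X/def2-TZVP, the ranking at ωB97M-V/def2-TZVP is the same in 445, reversed in none and too close to call in 28; this pair is one of the pairs counted for the class.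

In the case of one more pair from this class, the difference at ωB97M-V/def2-TZVP can be put equal to the one at M06-2X/def2-TZVP, a rule that is off by 0.7 kcal/mol or less eight times out of ten; in 445 of the 473 ranked pairs the lower member stays the same; for a single reaction energy the median shift is 4.4 kcal/mol: at least twice a difference's 0.3 kcal/mol; agreement between the two settings is counted; the accuracy of either level is a separate matter.

For this pair the rule is off by 0.3 kcal/mol, a miss within the 0.7 kcal/mol that covers eight pairs in ten; the methyl member stays the lower member, at M06-2X/def2-TZVP and at ωB97M-V/def2-TZVP.

How often such an estimate holds was counted on some computed cases of the class; for further cases it may hold less often.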